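Where between its two ends does the saddle point of `C[O:4][C:2][CH2:9]c1ccco1>>C[O:4]/[CH:2]=[CH:9]/c1ccco1` lie, and what does it cost to reach it?

The step drawn here, read from left to right, is a 1,2-shift of hydrogen in a singlet carbene.

Read the drawing carefully. On the left, C2 has just two neighbours, the methoxy oxygen O4 and C9, and carries no hydrogen. C9 carries two hydrogens, one of them H9, plus a furan ring attached through the ring carbon next to the ring oxygen. On the right, the former H9 stands on C2, C9 keeps one hydrogen and the ring, and the two carbons are drawn with a double bond between them. The drawn changes are these: H9-C2 forms, H9-C9 breaks, and C9-C2 rises to a double bond. The methoxy group stands on the carbon that receives H9, and the ring stands on the carbon that gives it up. Neither group changes its connections in the drawing.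

Open questions: how long are the two bonds to H9 at the top of the path? Does a single motion carry H9 across? What happens to the charge on C9, C2 and H9 on the way up? And does O4-C2 take any part, with nothing drawn changing there?

Geometry comes next. As reference points, take H9-C9 at 1.11 Å at the reactant end of the path and H9-C2 at 1.09 Å at the product end of the path. The structure in between has lengths of 1.32 Å for H9-C2 and 1.33 Å for H9-C9 at the transition state.

How far has each bond come? Bond orders are Wiberg bond orders in the IAO basis and charges are IAO charges, at B3LYP-D3(BJ)/def2-SVP. H9-C2 has made 46% of its change in bond order at the transition state, and H9-C9 has made 50% of its change in bond order. The orders themselves are a bond order of 0.44 for H9-C2 and a bond order of 0.45 for H9-C9. For the bonds that C2 keeps on both sides of the arrow, the calculation has a bond order of 1.36 for C9-C2 and a bond order of 1.21 for O4-C2.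

Now the charges, atom by atom. On the departing side stand a charge of -0.29 e on C9 at the reactant end of the path and a charge of -0.20 e on C9 at the transition state. The receiving side has a charge of 0.00 e on C2 at the reactant end of the path and a charge of -0.11 e on C2 at the transition state. The travelling atom itself shows a charge of 0.14 e on H9 at the reactant end of the path and a charge of 0.23 e on H9 at the transition state.

Back to the opening question. The two forming and breaking bonds have made 48% of their change in bond order on average, with a synchronicity of 0.95 at the transition state. The transition state is central, and the path has a single stage.

That leaves the cost. Unless something else is named, an energy here is a free energy (low modes after Grimme, 1 atm) at ωB97M-V/def2-TZVP on geometries from B3LYP-D3(BJ)/def2-SVP in the gas phase, and a barrier is counted from the minimum at the reactant end of the path. For this shift the calculation gives a barrier in free energy (low modes after Grimme, 1 atm) above the minimum at the reactant end of the path at ωB97M-V/def2-TZVP//B3LYP-D3(BJ)/def2-SVP in the gas phase that comes to 19.3 kcal/mol. The step closes with a -47.4 kcal/mol reaction energy in free energy (low modes after Grimme, 1 atm) between the minima at the two ends of the path at ωB97M-V/def2-TZVP//B3LYP-D3(BJ)/def2-SVP in the gas phase.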